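Look at what the drawings give you, atom by atom. On one side stands `[CH:1]#[N+:8][NH-:3]`, a chain of three atoms: C1 carries one hydrogen, N3 carries one hydrogen and the formal negative charge, and N8 between them carries the formal positive charge. Neither end bears any other group. On the other side stands `Fc1ccccc1[C:2]#[CH:4]`. What sits on its triple bond? C4 has a hydrogen, and C2 has a six-membered ring with a fluorine on the ring carbon next to the one joined to C2. The two ends of the alkyne differ, the two ends of the chain differ, and so two pairings exist.

Which pairings? In the substituted carbon at nitrogen path, `[CH:1]#[N+:8][NH-:3].Fc1ccccc1[C:2]#[CH:4]>>Fc1ccccc1-[c:2]1[nH:3][n:8][cH:1][cH:4]1`, C1-C4 forms and N3-C2 forms. The aryl-bearing carbon ends up bonded to N3 in `Fc1ccccc1-c1ccn[nH]1`. In the substituted carbon at carbon path, `[CH:1]#[N+:8][NH-:3].Fc1ccccc1[C:2]#[CH:4]>>Fc1ccccc1-[c:2]1[cH:1][n:8][nH:3][cH:4]1`, C1-C2 forms and N3-C4 forms, and C2 ends up between C1 and C4 in `Fc1ccccc1-[c:2]1[cH:1][n:8][nH:3][cH:4]1`. Each way, two new bonds close a five-membered ring of C1, N8, N3, C2 and C4; the atoms are the same and their sequence around the ring differs.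

What did a forecaster working from the structures alone make of this fork? The forecaster reasoned that the highest occupied orbital of the chain would be largest at C1. It reasoned that the lowest unoccupied orbital of the alkyne would be largest at C4. The forecaster thought that this orbital pairing would join C1 to C4, the bond of the substituted carbon at nitrogen path. The forecaster expected that the aryl-bearing C2 would meet the small N3 with less trouble than it would meet C1. The forecaster expected that the substituted carbon at nitrogen path would have the lower barrier.

Unless something else is named, barriers are counted from the separated molecules and given in electronic energy, in the gas phase, at ωB97M-V/def2-TZVP//B3LYP-D3(BJ)/def2-SVP. As to the barriers themselves, the blind forecast that the substituted carbon at nitrogen path would have the lower barrier does not hold: the barrier in electronic energy above the separated molecules at ωB97M-V/def2-TZVP//B3LYP-D3(BJ)/def2-SVP in the gas phase on the substituted carbon at carbon path, 9.4 kcal/mol, and that on the substituted carbon at nitrogen path, 8.5 kcal/mol, are about the same.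

Now walk up to the two saddle points. Bond orders are Wiberg bond orders in the IAO basis and charges are IAO charges, at B3LYP-D3(BJ)/def2-SVP. In both paths the reacting atoms form a ring of five atoms there. How far apart are the atoms that are about to bond? The optimised structure has lengths of 2.31 Å for C1-C4 and 2.49 Å for N3-C2 at the transition state of the substituted carbon at nitrogen path. Its rival has lengths of 2.37 Å for C1-C2 and 2.32 Å for N3-C4 at the transition state of the substituted carbon at carbon path, and N3-C4 and C1-C2 are about equally far along at the transition state of the substituted carbon at carbon path. Where do these structures stand along the way to the products? The transition state is early in both paths.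

How wide is the gap between the two barriers? The barrier in electronic energy above the separated molecules at ωB97M-V/def2-TZVP//B3LYP-D3(BJ)/def2-SVP in the gas phase of the substituted carbon at nitrogen path and that of the substituted carbon at carbon path lie 0.9 kcal/mol apart, which counts as about the same. What verdict can you write on the board? The substituted carbon at nitrogen path and the substituted carbon at carbon path lie too close to name a winner.

Where do the two saddle points part? The two paths are about the same in the charge on C1 and the charge on N3, all at the transition state. Turn to the alkyne carbons, C4 and C2. One saddle point has -0.22 e on C4 at the transition state of the substituted carbon at nitrogen path and -0.03 e on C2. The other has -0.19 e on C4 at the transition state of the substituted carbon at carbon path and -0.06 e on C2.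

And the two products? The reaction energy in electronic energy between the separate, relaxed molecules of the two sides at ωB97M-V/def2-TZVP//B3LYP-D3(BJ)/def2-SVP in the gas phase on the substituted carbon at nitrogen path, -113.0 kcal/mol, is lower than that on the substituted carbon at carbon path, -111.9 kcal/mol. The final comparison returns you to the barriers: the barrier in electronic energy above the separated molecules at B3LYP-D3(BJ)/def2-SVP in the gas phase on the substituted carbon at carbon path, 6.8 kcal/mol, is higher than that on the substituted carbon at nitrogen path, 5.3 kcal/mol.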